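Notes to self on this fork, starting from the drawings. In `[CH:6]#[N+:9][CH2-:5]` three atoms stand in a row: C6 carries one hydrogen and a triple bond to N9, N9 carries the formal positive charge, and C5 is a methylene end with the formal negative charge. In `CO/[CH:7]=[CH:2]/C#N` the double bond joins C7 and C2. C7 bears the methoxy group, C2 bears the cyano group, and each of these two carbons keeps one hydrogen.

The row has two ends, C5 and C6, and the double bond has two carbons, C7 and C2. That leaves two ways to pair them off.

Path 2 is `[CH:6]#[N+:9][CH2-:5].CO/[CH:7]=[CH:2]/C#N>>CO[C@H:7]1[CH2:5][N:9]=[CH:6][C@@H:2]1C#N`. Here C6-C2 forms and C5-C7 forms: the methylene end goes onto the carbon with the methoxy group, and C6 goes onto the carbon with the cyano group. The product, `CO[C@H]1CN=C[C@@H]1C#N`, is a five-membered ring.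

Path 1 is `[CH:6]#[N+:9][CH2-:5].CO/[CH:7]=[CH:2]/C#N>>CO[C@H:7]1[CH:6]=[N:9][CH2:5][C@@H:2]1C#N`. The pairing is swapped: C6-C7 forms and C5-C2 forms. The methylene end now goes onto the carbon with the cyano group, and C6 goes onto the carbon with the methoxy group. The product, `CO[C@H]1C=NC[C@@H]1C#N`, is a five-membered ring as well.

Each path makes two new bonds. C2-C7 drops to a single bond on path 2, and C7-C2 drops to a single bond on path 1. Both rings contain a carbon-nitrogen double bond and carry the same two groups. What differs is the position: C7 sits next to the ring methylene in the path 2 product and next to the doubly bonded ring carbon in the path 1 product.

One convention for the notes on bonds: by bond order is meant the Wiberg bond order in the IAO basis, at B3LYP-D3(BJ)/def2-SVP.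

The open questions, then. How far have the two new bonds come at each transition state? How high is each barrier, counted from the same pair of molecules? Do the two transition states differ in their overall bond-making? And does the swap in pairing show up in the energy of the products?

Take the optimised saddle point of path 2. There, C6-C2 has covered 23% of the way to its product bond order at the transition state of path 2, and C5-C7 has covered 30% of the way to its product bond order.

Now the other pairing. In the calculation, C6-C7 has covered 31% of the way to its product bond order at the transition state of path 1, and C5-C2 has covered 25% of the way to its product bond order.

For the position of these two saddle points along their paths, the transition state is early in both paths.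

On to the energies, and the convention for them: unless something else is named, an energy here is an electronic energy at ωB97M-V/def2-TZVP on geometries from B3LYP-D3(BJ)/def2-SVP in the gas phase, and a barrier is counted from the separated molecules.

Both paths start from the same pair of molecules, and the barriers can be set side by side directly. Going from path 1 to path 2 raises the barrier in electronic energy above the separated molecules at ωB97M-V/def2-TZVP//B3LYP-D3(BJ)/def2-SVP in the gas phase by 3.4 kcal/mol, from 6.1 kcal/mol to 9.5 kcal/mol.

The verdict on the fork: path 1 is favoured over path 2, of the paths computed.

What tells the two transition states apart? Start with the bond-making, taking the two forming bonds of each path as a pair. The two paths are about the same in the mean share of their change in bond order that the two forming bonds have made and the synchronicity, all at the transition state.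

Next, the products, the two rings with the same groups in swapped positions. How do their energies compare? The reaction energy in electronic energy between the separate, relaxed molecules of the two sides at ωB97M-V/def2-TZVP//B3LYP-D3(BJ)/def2-SVP in the gas phase on path 1, -68.6 kcal/mol, and that on path 2, -68.0 kcal/mol, are about the same.

One more pair of barriers for these notes: the barrier in electronic energy above the separated molecules at B3LYP-D3(BJ)/def2-SVP in the gas phase on path 1, 4.2 kcal/mol, is lower than that on path 2, 7.4 kcal/mol.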